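`C=[C:1](N)/[C:7](N)=[C:5](/C)[O:2]C`

Reading the drawing: C1 and C7 each carry an amino group, C5 carries a methyl group, and O2 is the oxygen of a methoxy group on C5, all in `C=[C:1](N)/[C:7](N)=[C:5](/C)[O:2]C>>C=[C:1](N)[O:2]C.C[C:5]#[C:7]N`. A carbon-oxygen bond forms, a carbon-carbon bond breaks, a carbon-oxygen bond breaks and a carbon-carbon double bond becomes a triple bond: this pattern the step shares with the other members of its class, steps that start from one molecule, all from a public data set, all recomputed alike. In the steps of one class the same bonds change and the same ones share an atom; the members have at most 10 non-hydrogen atoms. The reactant is a single open-chain molecule, a diene: a terminal methylene double-bonded to C1, then the single bond C7-C1, then the double bond C5-C7. None of C1, C7 and C5 has a hydrogen on it. C1 and O2 share no bond in the reactant; they are linked through C7 and C5 alone. In this one step C1-O2 forms, C7-C1 breaks, C5-O2 breaks, and C5-C7 rises to a triple bond. At the saddle point the reacting atoms C1, O2, C5 and C7 form a ring of four atoms. One molecule becomes two: in one product C1 now bears O2 in place of C7, next to its methylene and its amino group, which makes an alkene with both groups on one carbon; the other product is an alkyne, with the methyl group on C5 and the amino group on C7. Counted from the minimum at the reactant end of the path: electronic energies, gas phase, geometries from B3LYP-D3(BJ)/def2-SVP throughout. Between B3LYP/def2-SVP and B3LYP-D3(BJ)/def2-SVP this step's barrier moves by +0.3 kcal/mol: from 91.2 kcal/mol to 91.5 kcal/mol. Over 87 steps of the class, computed alike, that change has a median of +0.1 kcal/mol; its middle eight tenths run from -0.6 kcal/mol to +0.7 kcal/mol: this step lies inside that span. A small median move, +0.1 kcal/mol: the allowance is what to mind; take the barrier at B3LYP/def2-SVP of a next step computed alike and add the median of its class; the barrier at B3LYP-D3(BJ)/def2-SVP should lie within 0.7 kcal/mol of that: in the class itself that held for eight of ten or more of the steps. Taken as it is, this step's barrier at B3LYP/def2-SVP misses the one at B3LYP-D3(BJ)/def2-SVP by 0.3 kcal/mol; the class's median added gives a sum of 91.3 kcal/mol, 0.2 kcal/mol away: within the allowance. This step belongs to the 87 steps counted.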